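`N/[CH:3]=[CH:4]\[C:9](O)=[C:2](/N)O`

Which of the bonds C2-C3, C2-C9, C9-C4 and C4-C3 have to be made, and which broken, in `N/[CH:3]=[CH:4]\[C:9](O)=[C:2](/N)O>>N[C@H:3]1[CH:4]=[C:9](O)[C@@:2]1(N)O`?

The bonds that change in this step: a carbon-carbon bond forms, a carbon-carbon single bond becomes a double bond and two carbon-carbon double bonds become single bonds; the members of its class, steps that start from one molecule, drawn from a public data set and recomputed here, share this pattern. Membership goes by the changing bonds and by which of them share an atom, not by what else the molecule bears; the largest member has 10 non-hydrogen atoms.

What does the reactant look like? It is an open chain of four carbons in the order C3, C4, C9, C2, a conjugated diene with double bonds at C4-C3 and C2-C9 and a single bond at C9-C4.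

What sits on those carbons? C3, at one end, bears an amino group and a hydrogen; C4 bears a hydrogen; C9 bears a hydroxyl group; C2, at the other end, bears an amino group and a hydroxyl group. As drawn, the amino group on C3 stands cis to C9 across C4-C3, and the amino group on C2 stands cis to C4 across C2-C9.

What is new in the product? C2-C3 forms between the two chain ends and closes a four-membered carbon ring, `N[C@H:3]1[CH:4]=[C:9](O)[C@@:2]1(N)O`. C2-C9 drops to a single bond, C4-C3 drops to a single bond, and C9-C4 rises to a double bond that carries the hydroxyl group at C9 and the hydrogen at C4. C3 is now a saturated ring carbon with its amino group and hydrogen, C2 a saturated ring carbon with its amino and hydroxyl groups, and each is a stereocentre.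

Both barriers are electronic energies in the gas phase, counted from the minimum at the reactant end of the path, on geometries from B3LYP-D3(BJ)/def2-SVP.

-0.7 kcal/mol: by so much this step's barrier moves from B3LYP/def2-SVP, 55.7 kcal/mol, to B3LYP-D3(BJ)/def2-SVP, 55.0 kcal/mol. Over 388 steps of the class, computed alike, that change has a median of -0.5 kcal/mol; its middle eight tenths run from -1.2 kcal/mol to +0.1 kcal/mol: this step lies inside that span. In the median the class hardly moves, by -0.5 kcal/mol: what matters is the allowance; take the barrier at B3LYP/def2-SVP of a next step computed alike and add the median of its class; the barrier at B3LYP-D3(BJ)/def2-SVP should lie within 0.7 kcal/mol of that: it held in eight of ten or more of these steps. Left as it stands, this step's 55.7 kcal/mol at B3LYP/def2-SVP lies 0.7 kcal/mol from its barrier at B3LYP-D3(BJ)/def2-SVP; with the median added the sum reads 55.2 kcal/mol and misses by 0.2 kcal/mol: within the allowance. This step is one of the 388 steps counted.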